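The forecaster thought of this step as an acyl group moving from carbon to oxygen. The reactant `C=C[C:3](=O)[CH2:8][C:1](=[O:9])C#N` has the methylene carbon C8 between two carbonyl carbons: C3, which bears the vinyl group, and C1, which bears the cyano group and the oxygen O9. In the product `C=C[C:3](=O)[O:9][C:1](=[CH2:8])C#N`, C3 is bonded to O9, and C1 is joined to C8 by a double bond. C3-O9 forms and C3-C8 breaks, while C1-C8 rises to a double bond and C1-O9 drops to a single bond. The reacting atoms C3, C8, C1 and O9 form a ring of four atoms at the transition state.

The forecaster reasoned that this four-centred transfer would be geometrically costly. It also reasoned that the transfer would be forbidden in the simplest orbital picture. The cyano group should stabilise negative charge on the fragment of C8, C1 and O9. The electrophilic carbon C3 should accept an oxygen lone pair while it loses the carbon. The forecaster judged that this help would be limited. The forecaster concluded that poor overlap in the four-membered ring would dominate and leave the step thermally all but forbidden. The forecaster reasoned that a ketone turning into an enol ester should be roughly thermoneutral, so the transition state should be central. Both C3-C8 and C3-O9 were expected to be extended beyond their equilibrium values at that point.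

How high is the climb? Barriers are counted from the minimum at the reactant end of the path; unless something else is named they are given in electronic energy, in the gas phase, at ωB97M-V/def2-TZVP//B3LYP-D3(BJ)/def2-SVP. Keeping the structures of the saddle point and of the minima on both sides as B3LYP-D3(BJ)/def2-SVP gave them, the barrier in electronic energy above the minimum at the reactant end of the path in the gas phase is 52.0 kcal/mol at B3LYP-D3(BJ)/def2-SVP, 55.6 kcal/mol at M06-2X/def2-TZVP and 54.6 kcal/mol at ωB97M-V/def2-TZVP. The blind forecast of 48.0 kcal/mol for the barrier in electronic energy above the minimum at the reactant end of the path at ωB97M-V/def2-TZVP//B3LYP-D3(BJ)/def2-SVP in the gas phase came out 6.6 kcal/mol too low. For the step as a whole, the calculation has a -0.2 kcal/mol reaction energy in electronic energy between the minima at the two ends of the path at ωB97M-V/def2-TZVP//B3LYP-D3(BJ)/def2-SVP in the gas phase.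

Turning to the geometry, the path runs in one stage. The breaking bond enters the path with C3-C8 measuring 1.55 Å at the reactant end of the path, and next comes C3-C8 measuring 2.23 Å at the transition state. The forecast of 2.05 Å for C3-C8 came out 0.18 Å too short. For the new bond, the optimised structure has C3-O9 measuring 2.01 Å. The forecast of 1.95 Å for C3-O9 came out 0.06 Å too short, which counts as a hit. The path ends with C3-O9 measuring 1.37 Å at the product end of the path.

What happens to the electrons along the way? The charges are IAO charges and the bond orders are of Wiberg's kind, in the IAO basis, at B3LYP-D3(BJ)/def2-SVP. Among the charges, the path opens with a charge of 0.37 e on C3 at the reactant end of the path, and then comes a charge of 0.47 e on C3 at the transition state. For the methylene carbon, the pair is a charge of -0.34 e on C8 at the reactant end of the path and a charge of -0.43 e on C8 at the transition state. For the oxygen, the pair is a charge of -0.34 e on O9 at the reactant end of the path and a charge of -0.44 e on O9 at the transition state.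

The two bonds at C3 carry a C3-O9 bond order of 0.31 and a C3-C8 bond order of 0.32. The other two bonds of the ring carry a C1-C8 bond order of 1.34 and a C1-O9 bond order of 1.42. How far have the bonds at C3 come? C3-O9 has covered 29% of the way to its product bond order, and C3-C8 has covered 67% of the way to its product bond order. C3-C8 is further along than C3-O9 at the transition state. The two forming and breaking bonds have made 48% of their change in bond order on average at the transition state. The blind forecast that the transition state would be central holds: this is a central transition state.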